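Five atoms form the ring in which the bonds change at the transition state of this step: `C/[N:1]=[N+:8](\C)[N-:9]C(=O)C(F)(F)F.CC(C)[C:5]#[CH:3]>>CC(C)[C:5]1=[CH:3][N:1](C)[N:8](C)[N:9]1C(=O)C(F)(F)F`. Which atoms are they? Three come from the nitrogen chain, N1, N8 and N9 in a row, and two come from the alkyne, C3 and C5.

What does the chain carry? N1 bears a methyl group and is drawn with a double bond to N8. N8 bears a methyl group of its own and the formal positive charge. N9 bears the formal negative charge and the trifluoroacetyl group, whose carbonyl carbon is bonded directly to N9 and carries the trifluoromethyl group. N8-N9 is drawn as a single bond.

What does the alkyne carry? C3 is the terminal carbon and holds the hydrogen. C5 is the internal carbon and holds the isopropyl group. C3-C5 is drawn as a triple bond.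

Which end of the chain meets which carbon? The drawn product answers this: N1 is bonded to C3, and N9 is bonded to C5. The nitrogen with the methyl group thus joins the carbon with the hydrogen, and the nitrogen with the trifluoroacetyl group joins the carbon with the isopropyl group. Two bonds form, N1-C3 and N9-C5. N1-N8 drops to a single bond, and C3-C5 drops to a double bond. N8-N9 is drawn single on both sides of the arrow.

What stands at the end of the step? The product is a five-membered ring of C5, C3, N1, N8 and N9, with C3-C5 as its one double bond. The formal charges are gone from the drawing, and each ring nitrogen keeps its substituent: methyl on N1, methyl on N8, trifluoroacetyl on N9.

How high is the barrier to this ring closure?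

Energies are electronic, at B3LYP-D3(BJ)/def2-SVP; the barrier is counted from the complex of the two partners; each number in a solvent rests on single points at the gas-phase geometries and is set against the gas phase; 0.5 kcal/mol or less counts as about the same. The calculation finds a barrier of 14.0 kcal/mol in the gas phase. In acetonitrile the conductor-like model raises the barrier by 1.0 kcal/mol and SMD raises it by 0.8 kcal/mol. In toluene the conductor-like model raises the barrier by 0.6 kcal/mol and SMD leaves it unchanged to the tenth of a kcal/mol: the second counts as about the same as in the gas phase. Between the two solvents in the conductor-like model the barrier differs by 0.4 kcal/mol, which counts as about the same.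

Charges are IAO charges. The labelled atoms are the nitrogens N1, N8 and N9 and the alkyne carbons C3 and C5; at them N1-C3 and N9-C5 form, N1-N8 drops to a single bond and C3-C5 drops to a double bond. At the transition state the labelled atoms bear 0.29 e less charge, signs aside, than at the reactant end of the path. In every 100 steps computed alike whose labelled atoms bear over 0.10 e less charge, signs aside, at the transition state, acetonitrile in the conductor-like model lowers the barrier in 31, raises it in 34 and leaves it about the same in 35: this step belongs to the 34 with the higher barrier; in SMD acetonitrile raises this step's barrier.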